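`[cH:4]1[cH:2][n:5][n:3][cH:7][n:6]1.CS[CH:11]=[CH2:9]>>CS[C@@H:11]1[C@@H:7]2[N:3]=[N:5][C@@H:2]([CH:4]=[N:6]2)[CH2:9]1`

`[cH:4]1[cH:2][n:5][n:3][cH:7][n:6]1.[CH2:9]=[CH2:11]>>[CH:4]1=[N:6][C@@H:7]2[N:3]=[N:5][C@H:2]1[CH2:9][CH2:11]2`

The two reactions shown share their class: either one, taken from left to right as drawn, is a Diels-Alder reaction of an azine with an alkene or allene.

The methylthio member and the hydrogen member start from the same six-membered ring, which runs C4, C2, N5, N3, C7, N6 and back to C4. Beside it on the left-hand side stands an alkene, with C9 double-bonded to C11. The right-hand side of either reaction is one bicyclic molecule. Its bridgeheads are C2 and C7, and three two-atom bridges join them: N3 with N5, C4 with N6, and C9 with C11. Two bonds form: C2-C9 and C7-C11. No link between two atoms breaks outright. C9-C11 drops to a single bond. In the ring, C2-N5 drops to a single bond, N3-C7 drops to a single bond, C4-C2 drops to a single bond and C7-N6 drops to a single bond. N5-N3 rises to a double bond, and C4-N6 rises to a double bond. The one group that changes sits on C11: the methylthio group in the methylthio member, a hydrogen atom in the hydrogen member. On the left-hand side it stands on the alkene carbon C11. On the right-hand side it stands on that same atom, now bonded to C7 and C9, so it sits directly on an atom whose bonds change, next to the bridgehead C7.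

At neither level is a structure relaxed again: reactants and products stand as optimised at B3LYP-D3(BJ)/def2-SVP; gas phase and electronic energy are common to the four reaction energies; right-hand side less left-hand side, taken between the separate, relaxed molecules of the two sides: that is either member's reaction energy; lower means more negative or less positive, and a lower member is named only where the two differ by more than 1.0 kcal/mol.

At B3LYP-D3(BJ)/def2-SVP, -13.5 kcal/mol is computed as the reaction energy of the methylthio member, -18.0 kcal/mol as that of the hydrogen member: the hydrogen member is lower in reaction energy by 4.5 kcal/mol.

The methylthio member's reaction energy at B3LYP-D3(BJ)/def2-TZVP amounts to -7.8 kcal/mol, the hydrogen member's to -13.1 kcal/mol: a difference of 5.3 kcal/mol, and the hydrogen member lies lower.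

Subtracting the methylthio member's reaction energy from the hydrogen member's gives the energy of a formal exchange: the hydrogen member's reaction forwards, the methylthio member's backwards.

From B3LYP-D3(BJ)/def2-SVP to B3LYP-D3(BJ)/def2-TZVP, +5.7 kcal/mol is the shift of the methylthio member's reaction energy and +4.9 kcal/mol that of the hydrogen member's: the difference goes from -4.5 kcal/mol to -5.3 kcal/mol, a change of 0.8 kcal/mol.

In this class, where 319 pairs of 277 reactions are counted, the median shift of a reaction energy is 5.9 kcal/mol in size, the median change of a difference 0.6 kcal/mol; eight in ten differences change by 1.2 kcal/mol or less; for the 233 pairs that can be ranked at B3LYP-D3(BJ)/def2-SVP, the ranking at B3LYP-D3(BJ)/def2-TZVP is the same in 206, reversed in none and too close to call in 27; the pairs counted for the class include this pair.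

If a pair is a new one of this class, no correction is applied: the difference at B3LYP-D3(BJ)/def2-SVP is taken over at B3LYP-D3(BJ)/def2-TZVP, and eight times out of ten that misses by 1.2 kcal/mol or less; the lower member stays the lower in 206 of 233 pairs that can be ranked; single reaction energies are shifted at least twice as much, 5.9 kcal/mol against 0.6 kcal/mol in the median; what is measured is the change of level, not the error of either level.

This pair: a change of 0.8 kcal/mol in the difference, within the 1.2 kcal/mol that covers eight pairs in ten; the ranking is the same both times: the hydrogen member lies lower at B3LYP-D3(BJ)/def2-SVP and at B3LYP-D3(BJ)/def2-TZVP.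

How often such an estimate holds was counted on some computed cases of the class; for further cases it may hold less often.

With the geometries unchanged, a better level, ωB97M-V/def2-TZVP, gives reaction energies of -16.5 kcal/mol for the methylthio member and -21.1 kcal/mol for the hydrogen member.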